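Start with what the forecaster could see: the drawn structures and the list of bonds that change. What could it not see? Any number from the calculation. You get the same view, so here is the step as drawn: `O[C@@H]1OC(c2c1c(cc(OC)c2/[NH+:4]=[C:2](/C)c1ccc(cc1)F)OC)=O.c1c[cH:7][c:1]([nH:3]1)C.c1(ccccc1)OP([O-])(Oc1ccccc1)=O>>[C@H]1(O)c2c(c(c(OC)cc2OC)[NH:4][C@@:2](C)(c2ccc(cc2)F)[C@H:7]2C=C[NH+:3]=[C:1]2C)C(=O)O1.c1cccc(OP([O-])(Oc2ccccc2)=O)c1`.

The drawing shows an addition of an indole or pyrrole to an iminium ion, with a phosphate beside both.

Read the drawing with me. In the substrate, C2 is double-bonded to N4 and carries a methyl group and a fluorophenyl ring. In the pyrrole, C1 carries the methyl group, C7 is its ring neighbour, and N3 is the ring nitrogen. One bond forms, C2-C7. N4-C2 becomes a single bond, C7-C1 turns into a single bond, and C1-N3 becomes a double bond. The formal positive charge stands on N4 in the substrate and on N3 in the product. The diphenyl phosphate is drawn the same on both sides.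

What would you reason from that? The forecaster thought that protonation would activate the iminium. It expected the methoxy-bearing aryl ring on nitrogen and the closely bound phosphate anion to temper that electrophilicity. The forecaster argued that building a quaternary centre at C2 would work against the addition. It expected the pyrrole ring to lose its ring stabilisation and the transition state to be rather late. The forecaster assumed that tightening the bound partners would add an entropy cost. It judged that these features would pull against each other in the barrier. The forecaster pictured a late but polar addition and expected a separation at C2-C7 typical of a cation-arene carbon-carbon bond formation.

Now turn to the calculation.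

The source of both energies and geometries is OrbMol v2, which is a neural network potential. Gas-phase free energy (low modes treated after Grimme, 1 atm and 298 K) is meant, counted from the minimum on the reactant side, save where noted; at the start of the path the molecules lie together as one complex.

What is the barrier? The reactants face a 28.3 kcal/mol barrier. The blind forecast of 15.0 kcal/mol for the barrier was 13.3 kcal/mol too low. The path was traced from one starting conformer.

And the product side? There you find a reaction energy that comes to 26.4 kcal/mol from the first minimum to the last, the products staying together as an ion pair.

What does the saddle point look like? GFN2-xTB provided the bond orders, of Wiberg's kind. The computation finds C2-C7 with a bond order of 0.56 at the saddle and N4-C2 with a bond order of 1.18. Inside the pyrrole ring stand C7-C1 with a bond order of 1.15 and C1-N3 with a bond order of 1.48.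

How long is the new bond? The optimised structures have C2-C7 of length 1.64 Å at the product end of the path and C2-C7 measuring 1.87 Å in the transition state. The guess of 2.08 Å for C2-C7 came out 0.21 Å too long. The potential aims to copy ωB97M-V/def2-TZVPD. The energy of the saddle point was raised by four tenths of a kcal/mol, to agree with DFT on like steps.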